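`C[C:9](=O)[C:4](=[O:5])/[CH:8]=[CH:6]/N`

Two bonds carry this rearrangement: C9-C6 forms and C4-C9 breaks. The acetyl carbon C9 leaves the carbonyl carbon C4 and arrives at C6, the alkene carbon that bears the amino group. Written with labels, the reactant is `C[C:9](=O)[C:4](=[O:5])/[CH:8]=[CH:6]/N` and the product is `C[C:9](=O)[CH:6](N)[CH:8]=[C:4]=[O:5]`. In the reactant, C4 holds three partners besides nothing else: O5, C8 and C9. In the product it keeps only O5 and C8 and sits in the middle of a cumulated carbon-carbon-oxygen unit. The drawn structures show what goes along with the migration: C4-C8 rises to a double bond, and C8-C6 drops to a single bond. The carbon-oxygen bond of C4 is drawn double on both sides of the arrow. C6 ends as a saturated carbon carrying the amino group, the acetyl group, a hydrogen and C8.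

The atoms C9, C4, C8 and C6 close a ring of four at the transition state, while O5 stands outside that ring. The migrating carbon therefore has to be held by both termini of a three-carbon chain somewhere along the way.

Several things are open from the drawings alone. How high is the barrier? Where on the path does the transition state lie? At which points of the path do the breaking and the forming bond each reach the midpoint of their change? Does the path pass through one stage or through several?

Two conventions are needed for what comes next: bond orders are Wiberg bond orders in the IAO basis and charges are IAO charges, and energies are given in electronic energy at B3LYP-D3(BJ)/def2-SVP in the gas phase, unless something else is named, and a barrier is counted from the minimum at the reactant end of the path.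

The place to look at the reactant end of the path is the acetyl carbon and its distances to its old and its new partner. 3% into the stretch of the path in which the bonds change, the electronic energy at B3LYP-D3(BJ)/def2-SVP in the gas phase stands at 35.6 kcal/mol above the minimum at the reactant end of the path; C9-C6 is 2.45 Å long (bond order 0.02), C4-C9 is 1.66 Å long (0.83).

The same pair of distances is then worth following to the top of the profile, and the location of that top is given directly: the transition state comes at 45% of the stretch of the path in which the bonds change. As a classification, judged by how far the bond changes have come, the transition state is central. For the individual bonds, the computed bond orders show that C4-C9 is half changed at 39% of the stretch of the path in which the bonds change, and that C9-C6 is half changed at 56% of that stretch. On the form of the profile, the path has a single stage.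

Beyond the top, the question is where C9 stands between C4 and C6 on the product side, and what energy remains there. 74% into the stretch of the path in which the bonds change, the electronic energy at B3LYP-D3(BJ)/def2-SVP in the gas phase stands at 50.3 kcal/mol above the minimum at the reactant end of the path; C9-C6 is 1.95 Å long (bond order 0.67), C4-C9 is 2.36 Å long (0.06).

What remains is the height of the profile itself. The path's own level yields a 65.2 kcal/mol barrier in electronic energy above the minimum at the reactant end of the path at B3LYP-D3(BJ)/def2-SVP in the gas phase. A single-point evaluation on the same geometries returns a 65.9 kcal/mol barrier in electronic energy above the minimum at the reactant end of the path at ωB97M-V/def2-TZVP//B3LYP-D3(BJ)/def2-SVP in the gas phase.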